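Which groups sit on the reacting atoms of `NC(=O)[C:3]([CH2:9][O:5][CH:1]=[CH2:4])=[CH2:6]>>NC(=O)[C:3](=[CH2:9])[CH2:6][CH2:4][CH:1]=[O:5]`? C3, bonded to both C9 and C6, carries the amide group. O5 joins C9 to the vinyl part, C1 and C4. C4 and C6 are bare methylene ends.

As drawn, from left to right, this step is a Claisen-type [3,3]-sigmatropic rearrangement of an allyl vinyl or allyl aryl ether, sulfide or amine.

The drawing demands that C4-C6 forms and O5-C9 breaks. In the same step C1-O5 rises to a double bond, C9-C3 rises to a double bond, C4-C1 drops to a single bond and C3-C6 drops to a single bond. The reacting atoms make a ring of six atoms, and at the saddle point they lie in a boat.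

What has to be known is how high the step climbs and where it ends. The forecaster reasoned that the amide group is conjugated with a double bond on both sides and should do little to the reaction energy. It reasoned that a carbon-oxygen double bond and a carbon-carbon single bond replace a carbon-carbon double bond and a carbon-oxygen single bond, so the step should run clearly downhill. The forecaster thought the amide group should have only a small effect on the barrier. The forecaster expected the boat path to lie above the chair path because of eclipsing along the forming bond and poorer overlap at the fragment ends.

Which energy is meant? What follows is electronic energy at ωB97M-V/def2-TZVP on geometries from B3LYP-D3(BJ)/def2-SVP in the gas phase wherever nothing else is named, with each barrier counted from the reactant at its lowest located minimum.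

The saddle point stands at a barrier of 35.6 kcal/mol in electronic energy above the reactant at its lowest located minimum at ωB97M-V/def2-TZVP//B3LYP-D3(BJ)/def2-SVP in the gas phase. The blind forecast of 36.0 kcal/mol for the barrier in electronic energy above the reactant at its lowest located minimum at ωB97M-V/def2-TZVP//B3LYP-D3(BJ)/def2-SVP in the gas phase was 0.4 kcal/mol too high, which counts as a hit.

What happens once the nuclei vibrate? Zero-point motion brings a barrier of 34.0 kcal/mol in electronic energy with zero-point energy above the reactant at its lowest located minimum at ωB97M-V/def2-TZVP//B3LYP-D3(BJ)/def2-SVP in the gas phase. Thermal terms bring a barrier of 33.6 kcal/mol in enthalpy above the reactant at its lowest located minimum at ωB97M-V/def2-TZVP//B3LYP-D3(BJ)/def2-SVP in the gas phase. The harmonic entropy then brings a barrier of 34.8 kcal/mol in free energy (harmonic, 1 atm) above the reactant at its lowest located minimum at ωB97M-V/def2-TZVP//B3LYP-D3(BJ)/def2-SVP in the gas phase.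

The soft vibrations need a second look. The treatment of low modes after Grimme places each vibration's entropy between that of a harmonic oscillator and that of a free rotor, closer to the rotor the softer the vibration, and it leaves zero-point energy and enthalpy harmonic. That treatment yields a barrier of 34.4 kcal/mol in free energy (low modes after Grimme, 1 atm) above the reactant at its lowest located minimum at ωB97M-V/def2-TZVP//B3LYP-D3(BJ)/def2-SVP in the gas phase.

The standard state comes next. The harmonic treatment gives a barrier of 34.8 kcal/mol in free energy (harmonic, 1 M) above the reactant at its lowest located minimum at ωB97M-V/def2-TZVP//B3LYP-D3(BJ)/def2-SVP in the gas phase. The low-mode treatment gives a barrier of 34.4 kcal/mol in free energy (low modes after Grimme, 1 M) above the reactant at its lowest located minimum at ωB97M-V/def2-TZVP//B3LYP-D3(BJ)/def2-SVP in the gas phase.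

How much hangs on the functional and basis? Keeping the structures of the saddle point and of the minima on both sides as B3LYP-D3(BJ)/def2-SVP gave them, the barrier in electronic energy above the reactant at its lowest located minimum in the gas phase is 30.8 kcal/mol at B3LYP-D3(BJ)/def2-SVP, 36.4 kcal/mol at M06-2X/6-311+G(d,p), 37.3 kcal/mol at M06-2X/6-31G(d), 33.8 kcal/mol at PBE0-D3(BJ)/def2-SVP and 35.6 kcal/mol at ωB97M-V/def2-TZVP.

Taken one at a time, going from B3LYP-D3(BJ)/def2-SVP to PBE0-D3(BJ)/def2-SVP//B3LYP-D3(BJ)/def2-SVP, in electronic energy in the gas phase, raises the barrier, counted from the reactant at its lowest located minimum, by 3.0 kcal/mol. Going from B3LYP-D3(BJ)/def2-SVP to M06-2X/6-311+G(d,p)//B3LYP-D3(BJ)/def2-SVP, in electronic energy in the gas phase, raises the barrier, counted from the reactant at its lowest located minimum, by 5.6 kcal/mol. Going from B3LYP-D3(BJ)/def2-SVP to M06-2X/6-31G(d)//B3LYP-D3(BJ)/def2-SVP, in electronic energy in the gas phase, raises the barrier, counted from the reactant at its lowest located minimum, by 6.5 kcal/mol.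

What does a surrounding continuum do? Going from the gas phase to a conductor-like polarizable continuum model of acetonitrile at B3LYP-D3(BJ)/def2-SVP, in electronic energy, moves the barrier, counted from the reactant at its lowest located minimum, by 1.0 kcal/mol, which counts as about the same. Going from the gas phase to the SMD (solvation model based on density) continuum model of acetonitrile at B3LYP-D3(BJ)/def2-SVP, in electronic energy, lowers the barrier, counted from the reactant at its lowest located minimum, by 1.4 kcal/mol.

The second solvent gets both models too. Going from the gas phase to a conductor-like polarizable continuum model of toluene at B3LYP-D3(BJ)/def2-SVP, in electronic energy, moves the barrier, counted from the reactant at its lowest located minimum, by 0.6 kcal/mol, which counts as about the same. Going from the gas phase to the SMD (solvation model based on density) continuum model of toluene at B3LYP-D3(BJ)/def2-SVP, in electronic energy, lowers the barrier, counted from the reactant at its lowest located minimum, by 1.1 kcal/mol.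

Where does the step lead? The geometry's own level has a -15.8 kcal/mol reaction energy in electronic energy between the minima at the two ends of the path at B3LYP-D3(BJ)/def2-SVP in the gas phase. The path ends on a -17.4 kcal/mol reaction energy in electronic energy between the minima at the two ends of the path at ωB97M-V/def2-TZVP//B3LYP-D3(BJ)/def2-SVP in the gas phase. The step also has a -18.0 kcal/mol reaction energy in electronic energy between the separate, relaxed molecules of the two sides at ωB97M-V/def2-TZVP//B3LYP-D3(BJ)/def2-SVP in the gas phase. The blind forecast of -18.0 kcal/mol for the reaction energy in electronic energy between the separate, relaxed molecules of the two sides at ωB97M-V/def2-TZVP//B3LYP-D3(BJ)/def2-SVP in the gas phase was exactly right, which counts as a hit.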